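At the reactant end of the path stands `C/[C:7](N)=[N:4]\O[CH:1]=[CH2:2]`, an open chain. Oxygen links N4 to C1. C1 is doubly bonded to the terminal methylene carbon C2, and N4 is doubly bonded to C7, which carries a methyl group and an amino group.

What has to happen to reach `C[C:7]1(N)[N:4]2O[CH:1]2[CH2:2]1`? C7-C2 forms and C1-N4 forms. C1-C2 drops to a single bond, and C7-N4 drops to a single bond. In the product, N4, the oxygen and C1 make a three-membered ring, and C7, N4, C1 and C2 make a four-membered ring; the two rings share the edge between C1 and N4. At the transition state the reacting atoms form a ring of four atoms.

Several things are open. Where on the path does the transition state lie? Do the four bond changes come in one stage or in several? How high is the barrier?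

Two conventions are needed for reading the path. On energies, unless something else is named, an energy here is an electronic energy at B3LYP-D3(BJ)/def2-SVP in the gas phase, and a barrier is counted from the minimum at the reactant end of the path. On the bonds, the bond orders are of Wiberg's kind, in the IAO basis and the charges are IAO charges.

Where do the atoms stand at the start of the stretch in which the bonds change, and what is the energy there? The things to look at are the two gaps that must close, the one from C7 to C2 and the one from C1 to N4. The calculation finds that at 1% of the stretch of the path in which the bonds change the electronic energy at B3LYP-D3(BJ)/def2-SVP in the gas phase is 61.5 kcal/mol above the minimum at the reactant end of the path, with C7-C2 at 2.44 Å (bond order 0.01), C1-N4 at 1.88 Å (0.11).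

Is there a pause anywhere between the changes? On this the answer is that along the path the bonds change in one stage.

How soon does each new bond reach the midpoint of its change? For the carbon-carbon contact, C7-C2 reaches half of its change at 40% of the stretch of the path in which the bonds change. For the carbon-nitrogen contact, C1-N4 reaches half of its change at 29% of that stretch.

Where is the top of the path? In the computed profile, the transition state comes at 28% of that stretch. Set against the whole course of the bond changes, judged by how far the bond changes have come, the transition state is early.

What does the four-atom ring look like at that top? Again the two closing gaps and their bond orders are the things to read: at 28% of the stretch of the path in which the bonds change the electronic energy at B3LYP-D3(BJ)/def2-SVP in the gas phase is 78.8 kcal/mol above the minimum at the reactant end of the path, with C7-C2 at 2.28 Å (bond order 0.26), C1-N4 at 1.75 Å (0.46).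

How high, finally, is the climb from the open chain to this saddle point? The path itself has a barrier in electronic energy above the minimum at the reactant end of the path at B3LYP-D3(BJ)/def2-SVP in the gas phase that comes to 78.8 kcal/mol. A second energy evaluation on the same geometries yields a barrier in electronic energy above the minimum at the reactant end of the path at ωB97M-V/def2-TZVP//B3LYP-D3(BJ)/def2-SVP in the gas phase that comes to 75.7 kcal/mol.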